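I begin with the drawing. `O=C(O)COc1c[cH:1][c:7]2c(o[n:9][c:8]2-[c:4]2[cH:2]ccc(F)[c:3]2[F:5])c1Cl` I read it from the acid end. Behind the energies and coordinates stands OrbMol v2 (a neural network potential). A carboxylic acid sits at the far left. Its carbon leads to a methylene, and that methylene leads to an ether oxygen. The oxygen holds a benzene ring. I step along that ring. The carbon beside the ether carbon carries chlorine. The carbon on the other side carries a hydrogen, and the next carbon carries H1. Then I reach C7, a fusion atom. This benzene ring shares an edge with a fused ring. That fused ring holds an oxygen bonded to N9, and N9 is bonded to C8. C8 is bonded to C7 as well. From C8 a single bond runs out to C4. C4 belongs to a separate benzene ring. F5 sits on C3, and a further fluorine sits on the carbon after C3. I have found the moving part. What happens here is the passage of two joined aromatic rings through one plane. I look at the atoms flanking the bond. Around C8-C4, C3 bears a fluorine, C2 bears a hydrogen, C7 belongs to a fused ring and N9 is bare. H1 sits on the carbon beside C7, and H2 sits on C2.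

Now I list what the drawing leaves open. Which atoms face each other when the rings line up? How far do the ring planes turn? How near do the facing atoms come? Does the central bond stretch on the way? Does the angle at C4 give way? What does the passage cost? Does either end lie lower?

I take the shape first. In the flat form C7 lines up with C2, and N9 with C3. At the top of the barrier the angle between the two ring planes comes to 0°; it is about 45° in the starting form and about 45° in the final form. At the top of the barrier the dihedral angle C7-C8-C4-C3 comes to 180°. I check the first facing pair. Where C7 passes C2, the nearest approach is H1···H2 at 1.90 Å. I check the second pair. At the top of the barrier, where N9 meets C3, N9···F5 is down to 2.62 Å. The potential imitates ωB97M-V/def2-TZVPD. I turn to the central bond. In the starting form C8-C4 is 1.47 Å, at the top of the barrier 1.48 Å, in the final form 1.47 Å. The angle C8-C4-C3 stays at 122° throughout. Now I turn to the energies. The scale is gas-phase electronic energy, from the first minimum, where nothing else is named. I find a saddle point 2.7 kcal/mol above the start in electronic energy, and I find a barrier of 3.4 kcal/mol in free energy at 298 K, low modes treated after Grimme. One initial conformer stands behind the barrier. The end minus the start is 0.0 kcal/mol in electronic energy, too little to call one the lower. In free energy at 298 K, end minus start is 0.0 kcal/mol. I note the other passage too. The passage with C7 facing C3 was not computed.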